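`c1cncc([C:8](/[CH:4]=[CH:1]\[CH:3]=[CH2:9])=[CH2:6])c1`

A pyridine ring sits on C8, joined through the ring carbon that lies one carbon away from the ring nitrogen, and every other atom of the open chain carries hydrogen alone: `c1cncc([C:8](/[CH:4]=[CH:1]\[CH:3]=[CH2:9])=[CH2:6])c1>>c1cncc([C:8]2=[CH:4][CH:1]=[CH:3][CH2:9][CH2:6]2)c1`.

The step drawn here, read from left to right, is a 6 pi electrocyclic ring closure.

What is the reactant? It is an open-chain triene, six carbons in a row in the order C6, C8, C4, C1, C3, C9. Its three double bonds are C8-C6, C1-C4 and C9-C3, and the single bonds C4-C8 and C3-C1 link them. The middle double bond, C1-C4, is drawn cis, with C8 and C3 on the same side of it.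

What does each chain atom carry? C6 and C9, the two ends of the chain, are methylene ends with two hydrogens each. C4, C1 and C3 bear one hydrogen each. C8 bears no hydrogen: the pyridine ring stands there, directly beside the end C6, while the end C9 has no group beyond its hydrogens. None of the bonds of the pyridine ring is among those that change.

Which bonds change? C9-C6 forms, and it is the one new bond, between the two methylene ends. C8-C6 drops to a single bond, and so do C1-C4 and C9-C3. C4-C8 rises to a double bond, and so does C3-C1. No bond breaks, and no hydrogen moves.

What is new in the product? The product `[CH:1]1=[CH:3][CH2:9][CH2:6][C:8](c2cccnc2)=[CH:4]1` holds a new carbon ring of six atoms with two double bonds in it. C6 and C9 now stand in that ring as neighbouring methylene groups, and C8 bears the pyridine ring on a ring double bond.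

Both barriers are electronic energies in the gas phase, counted from the reactant at its lowest located minimum, on geometries from B3LYP-D3(BJ)/def2-SVP. +3.0 kcal/mol: by so much this step's barrier moves from B3LYP-D3(BJ)/def2-SVP, 23.9 kcal/mol, to ωB97M-V/def2-TZVP, 26.9 kcal/mol. In its class, 171 steps computed alike, the same change comes to +1.8 kcal/mol in the median and to between +1.0 kcal/mol and +3.1 kcal/mol in eight of ten: this step lies inside that span. What to allow for on a next step of this class computed alike: 1.3 kcal/mol around the barrier at B3LYP-D3(BJ)/def2-SVP with the class's median added, as in eight of ten or more of these steps. This step's own sum, 25.7 kcal/mol, misses its barrier at ωB97M-V/def2-TZVP by 1.2 kcal/mol: within the allowance.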